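The bonds to be made and broken are those between the labelled atoms of `CC/[CH:1]=[CH:7]/[C:4](C)=[N+:2]=[N-:5]>>CC[C@H:1]1[CH:7]=[C:4](C)[N:2]=[N:5]1`. As drawn, from left to right, this step is a 1,5-electrocyclisation of a vinyldiazo compound to a 3H-pyrazole. C1-N5 forms as the one new connection between atoms, and no connection between atoms breaks. The reactant is an open chain whose diazo unit runs from C4 through N2 to N5, with the formal positive charge on N2 and the formal negative charge on the terminal N5. At the other end of the chain stands the trans double bond C1-C7, joined through C7 to C4. The product is a five-membered ring with two adjacent nitrogen atoms and no formal charges. C1-C7 drops to a single bond, C7-C4 rises to a double bond, and C4-N2 drops to a single bond. The ethyl group stands on C1 and the methyl group on C4. C1 is an alkene carbon in the reactant and a stereocentre in the product, drawn there as one configuration. Geometries, harmonic frequencies and energies are all computed at B3LYP-D3(BJ)/def2-SVP in the gas phase; the class is one in which one molecule becomes another; both reaction energies are taken between the reactant and the product, each at its lowest located minimum, the reactant side's energy being taken off the product side's; ideal gases, 1 atm for each species, 298.15 K: so the free energies are defined; the entropy term is the step's change of entropy times minus the temperature, and entropy that is lost gives that term a plus sign. A correction of +2.4 kcal/mol leads from this step's reaction energy of -8.0 kcal/mol in electronic energy to -5.6 kcal/mol in free energy. By itself the entropy term is +1.9 kcal/mol: no molecule is gained or lost, so almost none of the free motion becomes vibration, or vibration free motion; what is left of the correction, +0.5 kcal/mol, is zero-point energy and thermal enthalpy. Leaving the class aside and counting all 17,607 computed steps in which one molecule becomes another, none larger than 26 non-hydrogen atoms, the middle one of the corrections is +0.1 kcal/mol; four in five stay between -1.6 kcal/mol and +3.1 kcal/mol; so the rule by the count of molecules reads, for a step of no known class: its electronic reaction energy unchanged, with 3.0 kcal/mol as the margin. Taken by itself, this class has 99 counted steps with a median correction of +1.8 kcal/mol, and +1.0 kcal/mol to +2.4 kcal/mol holds four in five; the step told here stands at the upper end of that range. To estimate the reaction energy in free energy of a further step of this class, add 1.8 kcal/mol to its electronic reaction energy and allow a margin of 0.8 kcal/mol, and at least four in five of the counted corrections lie that near the median; it is the correction's spread that the margin measures: how accurate the reaction energy is at this level is another matter. This step by the count of molecules: -8.0 kcal/mol unchanged, against -5.6 kcal/mol from the calculation, a gap of 2.4 kcal/mol, inside the count's margin of 3.0 kcal/mol. By the class's rule the estimate is -8.0 kcal/mol plus 1.8 kcal/mol, or -6.2 kcal/mol: a gap of 0.6 kcal/mol to the computed -5.6 kcal/mol, inside that rule's margin of 0.8 kcal/mol; on this step the class's rule is the closer of the two. B3LYP-D3(BJ)/def2-SVP puts this step's electronic reaction energy too high: on the same geometries ωB97M-V/def2-TZVP gives -16.4 kcal/mol.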